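How high is the barrier for this rhodium step, and is it worth worrying about in the catalytic cycle you are planning? Here is the step as drawn. `[RhH:1]<-1(<-[C-]#[O+])(<-[CH:2](=[CH2:4]1)CN(C1=NCCN1)c1c(cccc1Br)Br)(<-[C-]#[O+])<-[P](C)(C)C>>[Rh:1]([C@H:2]([CH3:4])CN(c1c(cccc1Br)Br)C1=NCCN1)(<-[C-]#[O+])(<-[C-]#[O+])<-[P](C)(C)C` OrbMol v2 (a neural network potential) provided geometries and energies. Start with the metal. In the starting complex Rh1 bears trimethylphosphine and two carbon monoxide ligands. Rh1 also holds the hydride H1 and grips the alkene C2-C4 side-on. C4 is the bare methylene end of that alkene. C2 carries a methylene arm leading to a tertiary amine nitrogen. That nitrogen bears a phenyl ring, with a bromine on each side of the carbon attached to nitrogen, and an imidazoline ring, joined through the carbon between its ring nitrogens. In the drawing, neither ring touches the metal. What happens here is a hydride shift from rhodium to the end carbon of a bound alkene. By the drawing, C4-H1 forms, and Rh1-H1 and Rh1-C4 break. C4 ends as a methyl group, while C2 stays on Rh1 as an alkyl carbon and becomes a stereocentre.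

The drawing leaves some questions open for you and me. How does the alkene sit against the hydride at the outset? The alkene starts turned across the bond from Rh1 to H1 and must line up on the way. How far has H1 travelled at the top of the path? Rh1-H1 is 1.57 Å in the reactant form and 1.62 Å at the saddle. At the transition state C4-H1 is 1.63 Å, in the product form 1.09 Å. How firmly does the metal still hold the alkene carbons there? At the transition state Rh1-C4 is 2.25 Å. Rh1-C2 is 2.14 Å in the transition state. What shape does the moving hydrogen trace? The angle C2-Rh1-H1 is 78° at the saddle, and the angle Rh1-H1-C4 measures 88° at the transition state. What becomes of the alkene bond itself? C2-C4 is 1.40 Å in the reactant form, 1.43 Å in the transition state and 1.54 Å in the product form.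

Now for the energies. OrbMol v2 was fitted to ωB97M-V/def2-TZVPD; a small network taught at this level on similar steps corrected the electronic energies. Read them with this convention in mind. Barriers start from the first minimum, in gas-phase electronic energy. The path crosses a saddle point 15.8 kcal/mol above the start. The path was followed from a single initial conformer. The step ends 4.5 kcal/mol below its start, and from its end the same saddle stands at 20.3 kcal/mol for the reverse step. What lies outside these figures? Forms with the ligands rearranged were not computed. Zero-point energy is left out of the electronic energies, and a hydrogen moves in this step.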